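Two small molecules meet here: `C[N:8]=[CH2:1]`, an imine whose nitrogen N8 carries a methyl group and is doubly bonded to a methylene carbon, and `[H]/N=[C:7](/C)[NH2:6]`, in which carbon C7 bears a methyl group, an amino group and a doubly bonded nitrogen with one hydrogen. In both channels N8 becomes bonded to C7, and in both the four reacting atoms form a ring at the transition state. The fork lies in the group that is handed across. Channel 2 is written `C[N:8]=[CH2:1].[H]/N=[C:7](/C)[NH2:6]>>[H]/N=[C:7](/C)[N:8](C)[CH2:1][NH2:6]`. In it C1-N6 forms, N8-C7 forms and C7-N6 breaks, while C1-N8 drops to a single bond; the amino nitrogen N6 sits on C7 in the reactant and on the methylene carbon C1 in the product. Channel 1 is written `C=[N:8][CH3:5].[H]/[N:3]=[C:7](/C)N>>C=[N:8][C:7](C)(N)[NH:3][CH3:5]`. In it N8-C7 forms, C5-N3 forms and C5-N8 breaks, while C7-N3 drops to a single bond; the methyl carbon C5 sits on N8 in the reactant and on N3 in the product.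

The forecaster reasoned that a methyl carbon caught between two nitrogens would be five-coordinate and costly. It reasoned that the four-membered ring would forbid a collinear attack on that carbon. For the other channel the forecaster argued that a nitrogen with a lone pair should tolerate a bridging position between two carbons. It thought that the attack of the imine nitrogen on the amidine carbon would compensate for the conjugation given up. The forecaster judged that channel 2 would have the lower barrier, with a definite gap to channel 1.

For the picture at each saddle point, the charges are IAO charges and the bond orders are of Wiberg's kind, in the IAO basis, at B3LYP-D3(BJ)/def2-SVP on the data set's geometries. In channel 2, C1-N6 stands at 70% of its change in bond order at the transition state of channel 2, N8-C7 stands at 31% of its change in bond order, and C7-N6 stands at 34% of its change in bond order. On the two new bonds of this ring: C1-N6 is further along than N8-C7 at the transition state of channel 2. On the other pair: at the transition state of channel 2, C7-N6 and N8-C7 are about equally far along. The charges in the ring show N8 with a charge of -0.46 e at the transition state of channel 2 and N6 with a charge of -0.33 e. As a whole, the transition state of channel 2 is central. In channel 1, N8-C7 stands at 85% of its change in bond order at the transition state of channel 1, C5-N3 stands at 44% of its change in bond order, and C5-N8 stands at 55% of its change in bond order. The migrating carbon appears as C5 with a charge of -0.27 e, between N3 with a charge of -0.58 e and N8 with a charge of -0.15 e. As a whole, the transition state of channel 1 is late.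

The question of height needs a convention: the level is B3LYP-D3/TZVP in the gas phase and the energies are given in electronic energy, unless something else is named; a barrier is counted from the separate reactants, each as the data set optimised it on its own. The energies are the RGD1 data set's own, at B3LYP-D3/TZVP; the set assigned each saddle point to its reaction with a trained classifier and reports no path followed from any of them at a DFT level; bond orders and charges are ours, at B3LYP-D3(BJ)/def2-SVP on the data set's geometries. On which barrier stands where: the blind forecast that channel 2 would have the lower barrier holds: the barrier in electronic energy at B3LYP-D3/TZVP in the gas phase (above the separate reactants, each as the data set optimised it on its own) on channel 1, 79.8 kcal/mol, is higher than that on channel 2, 53.5 kcal/mol. The calculation gives the difference directly: the barrier in electronic energy at B3LYP-D3/TZVP in the gas phase (above the separate reactants, each as the data set optimised it on its own) of channel 2 lies 26.3 kcal/mol below that of channel 1. On the size of that gap: the blind forecast of 12.0 kcal/mol for the gap by which channel 2 would lie below the other, both barriers taken in electronic energy at B3LYP-D3/TZVP in the gas phase (above the separate reactants, each as the data set optimised it on its own), came out 14.3 kcal/mol too small. For the two product sides, the reaction energy in electronic energy at B3LYP-D3/TZVP in the gas phase (between the molecules of the two sides, each as the data set optimised it on its own) on channel 2, -10.4 kcal/mol, is lower than that on channel 1, 0.0 kcal/mol. No winner is named among these channels: the data set holds further channels from this reactant that are not told here.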